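Where along the way from two separate molecules to one ring does the saddle point of this step lie, and how high is it? I start from the structures. The whole change is `CC(=O)[N-:7][N+:6](C)=[CH2:5].CN(C)[CH:3]=[CH2:2]>>CC(=O)[N:7]1[N:6](C)[CH2:5][C@H:3](N(C)C)[CH2:2]1`. To name things, partner A is `[CH2:5]=[N+:6](C)[N-:7]C(C)=O`, which bears C5, N6 and N7, and partner B is `[CH2:2]=[CH:3]N(C)C`, which bears C2 and C3.

I read partner A. C5 is a methylene end, drawn with a double bond to N6. N6 bears a methyl group and the formal positive charge. N7 bears the formal negative charge and an acetyl group. I read partner B. C2 is a methylene end, doubly bonded to C3. C3 bears the dimethylamino group.

Now the product. It is a five-membered ring. C5-C3 forms. N7-C2 forms. C5-N6 drops to a single bond. C3-C2 drops to a single bond. Nothing breaks outright. I move on.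

Which partner gives electrons to which? I look at the frontier orbitals, where the gap from the HOMO of partner A to the LUMO of partner B at B3LYP-D3(BJ)/def2-SVP, 7.1 eV, is larger than the gap from the HOMO of partner B to the LUMO of partner A at B3LYP-D3(BJ)/def2-SVP, 3.5 eV. What of the actual charge flow? I need a convention here: the charges are IAO charges and the bond orders are of Wiberg's kind, in the IAO basis, at B3LYP-D3(BJ)/def2-SVP. With that settled, partner B has given up 0.04 e of charge at the transition state.

Now the transition state itself. Its shape is exo. How long are the two new contacts there? The optimised structure has 2.19 Å for C5-C3 and 2.17 Å for N7-C2 at the transition state. Where do these distances end? The ring closes with a C5-C3 distance of 1.54 Å at the product end of the path and an N7-C2 distance of 1.46 Å.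

How much bonding is in these contacts at the top? In bond orders, the bond order of C5-C3 at the transition state, 0.38, and that of N7-C2, 0.34, are about the same. As a share of the whole change, the two forming bonds have made 37% of their change in bond order on average at the transition state. What remains of the two double bonds? I find C5-N6 with a bond order of 1.35 and C3-C2 with a bond order of 1.46.

Is there any halt on the way? In the calculation, the path has a single stage. My opening question on position has its reply: the saddle point is early.

Only the energies are left. The convention comes in now: what follows is enthalpy at ωB97M-V/def2-TZVP on geometries from B3LYP-D3(BJ)/def2-SVP in the gas phase wherever nothing else is named, with each barrier counted from the complex of the two partners. How high is the climb? The computed result is a barrier of 20.3 kcal/mol in enthalpy above the complex of the two partners at ωB97M-V/def2-TZVP//B3LYP-D3(BJ)/def2-SVP in the gas phase. Where does the step end? The ring lies at a reaction energy in enthalpy between the minima at the two ends of the path at ωB97M-V/def2-TZVP//B3LYP-D3(BJ)/def2-SVP in the gas phase that comes to -32.7 kcal/mol.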